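Look at what sits on the reacting atoms in `COC(=O)[N:9]=[N+:8]=[N-:6].CC(=O)OCC[C:1]#[CH:2]>>COC(=O)[n:9]1[n:8][n:6][cH:2][c:1]1CCOC(C)=O`. Two partners meet here, so take them one at a time. On the left stands the azide, with its three nitrogens in a chain: N9, N8, N6. The drawing gives N8 a positive formal charge and N6 a negative one. N9 carries the methoxycarbonyl group, joined through the carbonyl carbon. N6, at the outer end of the chain, carries no further group. Now the alkyne. C2 is its terminal carbon and carries one hydrogen. C1 is the inner carbon and carries a chain of two methylene groups, and that chain ends in the oxygen of an acetate group. Between C1 and C2 runs the triple bond.

Going by the drawing, two bonds form: N9-C1 and N6-C2. Compare the atoms they join. N9-C1 joins two atoms that each carry a group: the methoxycarbonyl group on N9, the chain on C1. N6-C2 joins a nitrogen with no further group to a carbon bearing a hydrogen. The product as drawn holds a five-membered ring. Its members are N9, N8, N6, C2 and C1, with the methoxycarbonyl group on N9, the chain on C1 and the hydrogen on C2. As drawn, from left to right, this step is a 1,3-dipolar cycloaddition of an azide to an alkyne.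

For the position of the transition state and the height of the barrier, you turn to the calculation. As for the numbers, unless the sentence names something else, read every energy as electronic energy at B3LYP-D3(BJ)/def2-SVP in the gas phase and every barrier as measured from the complex of the two partners. For the bonds, by bond order is meant the Wiberg bond order in the IAO basis.

You now read the path from the reactant end towards the product end. Keep your eye on N9-C1 and N6-C2. Once 3% of the stretch of the path in which the bonds change lies behind, the electronic energy at B3LYP-D3(BJ)/def2-SVP in the gas phase has come to 14.0 kcal/mol above the complex of the two partners; N9-C1 measures 2.48 Å (bond order 0.07), N6-C2 measures 2.48 Å (0.08).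

Where does the transition state lie? 32% of the stretch of the path in which the bonds change lies before the transition state. How far have the bond changes come there? Judged by how far the bond changes have come at the transition state, 24% on average (under 40% early, over 60% late), the transition state is early; the per cent of the stretch says where it lies on the way, which is another measure. How high is the barrier? The calculation gives a barrier of 21.2 kcal/mol above the complex of the two partners, in electronic energy at B3LYP-D3(BJ)/def2-SVP in the gas phase. Beside that comes a barrier of 26.1 kcal/mol above the complex of the two partners, in electronic energy at ωB97M-V/def2-TZVP//B3LYP-D3(BJ)/def2-SVP in the gas phase. The path has a single stage.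

What do N9-C1 and N6-C2 measure on the product side of the transition state? Once 97% of the stretch of the path in which the bonds change lies behind, the electronic energy at B3LYP-D3(BJ)/def2-SVP in the gas phase has come to 42.7 kcal/mol below the complex of the two partners; N9-C1 measures 1.53 Å (bond order 1.07), N6-C2 measures 1.40 Å (1.23).

The path goes on beyond the point at 97% of that stretch: the energy there is still 16.7 kcal/mol above the minimum at the product end of the path. The calculation finds a reaction energy of -59.4 kcal/mol between the minima at the two ends of the path, in electronic energy at B3LYP-D3(BJ)/def2-SVP in the gas phase.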